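Start with the groups at the reacting atoms, as you see them in `N/[CH:6]=[C:7](/O)C[C:2](=O)[NH2:4]>>N[CH:6]([C:7]1(O)C[C:2]1=O)[NH2:4]`. Sorted by what happens to the bonds, this step stands with steps that start from one molecule, from two public data sets, recomputed alike, in which likewise a carbon-carbon bond forms, a carbon-nitrogen bond forms, a carbon-nitrogen bond breaks and a carbon-carbon double bond becomes a single bond. For the class it counts which bonds change and which of them share an atom, nothing else in the molecule; no member has more than 10 non-hydrogen atoms. What sits on the double bond? C6 carries an amino group and one hydrogen, and C7 carries a hydroxyl group. What stands next to it? From C7 a methylene group leads to C2, the carbonyl carbon of a primary amide, and N4 is the amide nitrogen on C2. You are looking at one open-chain molecule, with the double bond at one end and the amide at the other. Which bonds change? C2-N4 breaks, and N4-C6 forms, which puts the amide nitrogen on the amino-bearing carbon. C2-C7 forms as well. C7-C6 drops to a single bond. At the saddle point the reacting atoms C2, N4, C6 and C7 form a ring of four atoms. What is new in the product? It has a ring of three carbons: C2, C7 and the methylene carbon. In it C2 bears the carbonyl oxygen, C7 bears the hydroxyl group and C6, and C6 bears two amino groups and one hydrogen. Barriers from the minimum at the reactant end of the path, in electronic energy, in the gas phase, on geometries optimised at B3LYP-D3(BJ)/def2-SVP. 77.7 kcal/mol at B3LYP-D3(BJ)/def2-SVP, 75.7 kcal/mol at ωB97M-V/def2-TZVP: this step's barrier moves by -2.0 kcal/mol between the two. The 182 steps of its class computed alike show -1.7 kcal/mol in the median for that change, eight of ten between -3.8 kcal/mol and +2.4 kcal/mol: this step lies inside that span. A median move of -1.7 kcal/mol is less than the scatter around it: the allowance counts for more than the median; what carries over to a next step computed alike is the barrier at B3LYP-D3(BJ)/def2-SVP plus the class's median, with an allowance of 4.1 kcal/mol, as an estimate of the barrier at ωB97M-V/def2-TZVP: the sum lay that near in eight of ten or more of the steps counted. 2.0 kcal/mol is this step's miss with nothing added, 0.3 kcal/mol its miss with the median added (77.7 kcal/mol gives 76.0 kcal/mol, against 75.7 kcal/mol at ωB97M-V/def2-TZVP); the second is within the allowance. This step belongs to the 182 steps counted.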